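`[H]/[N:8]=[C:5](C)/[C:6](N)=[CH:3]\C.[CH4:9]`

A methyl group sits on C5, an amino group on the neighbouring C6, and a methyl group and one hydrogen on C3 in the step drawn as `[H]/[N:8]=[C:5](C)/[C:6](N)=[CH:3]\C.[CH4:9]>>C/[C:5]([NH2:8])=[C:6](\N)[CH:3](C)[CH3:9]`. A class here gathers steps in which the same bonds change; in this step a carbon-carbon bond forms, a hydrogen-nitrogen bond forms, a carbon-hydrogen bond breaks, a carbon-carbon single bond becomes a double bond, a carbon-carbon double bond becomes a single bond and a carbon-nitrogen double bond becomes a single bond; its fellow members are steps that start from two molecules, from a public data set, recomputed here. Membership goes by the changing bonds and by which of them share an atom, not by what else the molecules bear; the largest member has 9 non-hydrogen atoms. One reactant, `[H]/[N:8]=[C:5](C)/[C:6](N)=[CH:3]\C`, holds the chain N8, C5, C6, C3, with double bonds C5-N8 and C3-C6 joined through the single bond C6-C5, and N8 carries one hydrogen. The other reactant, `[CH4:9]`, is methane, with C9 as its carbon and H9 as one of its four hydrogens. C9-H9 breaks; N8-H9 forms at one end of the chain and C3-C9 forms at the other. Within the chain, C5-N8 drops to a single bond, C6-C5 rises to a double bond and C3-C6 drops to a single bond. At the saddle point the reacting atoms C3, C6, C5, N8, H9 and C9 form a ring of six atoms. In the product, `C/[C:5]([NH2:8])=[C:6](\N)[CH:3](C)[CH3:9]`, N8 is the nitrogen of a new amino group on C5, and C3 bears two methyl groups and one hydrogen. Electronic energies in the gas phase, barriers from the separated molecules; both levels on geometries from B3LYP-D3(BJ)/def2-SVP. The barrier of this step: 57.5 kcal/mol at M06-2X/def2-TZVP; 58.1 kcal/mol at ωB97M-V/def2-TZVP; the move, +0.6 kcal/mol. Its class, 51 steps computed alike, has a median of +0.7 kcal/mol for that change, with eight of ten from -0.1 kcal/mol to +1.1 kcal/mol: this step lies inside that span. The class moves by +0.7 kcal/mol in the median, by less than its allowance; on a single step the median may help or not; for a next step of this class computed alike, add the class's median to its barrier at M06-2X/def2-TZVP and allow 0.8 kcal/mol either way for the barrier at ωB97M-V/def2-TZVP: it held in eight of ten or more of these steps. Taken as it is, this step's barrier at M06-2X/def2-TZVP misses the one at ωB97M-V/def2-TZVP by 0.6 kcal/mol; adding the median gives 58.2 kcal/mol and leaves 0.1 kcal/mol: within the allowance. This step is itself among the 51 steps counted.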